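To the forecaster, the opening question was what a small radical would do to a ring of the substrate. The structures in question are `N1(CCN(C)CC1)c1nc(OCc2ccccc2)c(cn1)S[c:6]1[cH:8][c:9](ccc1)NC(=O)[C@H]1NCCC1.[CH3:7]>>C1CN(CCN1c1ncc(S[C:6]2[C@H:8]([C:9](C=CC=2)NC([C@@H]2CCCN2)=O)[CH3:7])c(n1)OCc1ccccc1)C`. In kind, the step is an attack of a small carbon radical on a carbon of a six-membered aromatic ring.

In the substrate this six-membered ring bears the sulfur on C6 and the amide nitrogen on C9, and C8 stands between them with its hydrogen. The methyl radical supplies C7, and C8-C7 forms. In the product C8 carries both C7 and that hydrogen, while C9-C8 and C6-C8 each drop to a single bond. C6 sits in a ring double bond there, and C9 is drawn as the radical centre.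

The forecaster reasoned that the ring carbon C8 would turn tetrahedral. It reasoned that the unpaired spin would land directly on C9 and C6, next to the lone pairs of nitrogen and sulfur. Both groups should stabilize the developing radical, and the forecaster thought sulfur especially good at this. The forecaster took its bearings from methyl addition to plain benzene. It expected the barrier here to fall somewhat below that reference. The forecaster assumed that the large substrate would offer some dispersion attraction to the incoming radical. That attraction should lower the energy a little further. The forecaster judged that a strong new carbon-carbon sigma bond would offset the cost to the ring. It concluded that the transition state should be fairly early. From this the forecaster inferred a forming C8-C7 bond that would remain long.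

The calculation can now be set beside these thoughts. The measure is gas-phase electronic energy, from the separate molecules. OrbMol v2 (a neural network potential) produced both energies and geometries.

The calculation gives the addition a 6.5 kcal/mol barrier. The blind forecast of 7.5 kcal/mol for the barrier came out 1.0 kcal/mol too high. For the overall step there is a reaction energy of -20.4 kcal/mol between the separated, relaxed molecules of both sides. The path was followed from a single starting conformer.

The geometry comes next, beginning with the two ring bonds at C8. The optimised structures give a C9-C8 length of 1.39 Å at the path's reactant end and C6-C8 measuring 1.38 Å at the start of the path. Next stand C9-C8 measuring 1.42 Å at the saddle point and C6-C8 measuring 1.41 Å at the transition state. Then come C9-C8 measuring 1.51 Å at the path's end and C6-C8 measuring 1.50 Å at the path's end. The remaining question concerns the bond between the two partners, which appears with C8-C7 of length 1.55 Å at the path's product end. Beside that value the calculation places C8-C7 measuring 2.22 Å in the transition state. The guess of 2.30 Å for C8-C7 turned out 0.08 Å too long. The potential was fitted to ωB97M-V in def2-TZVPD. A fit to DFT on steps of this kind raised the energy of the separated reactants by four tenths of a kcal/mol.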